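Look at both sides of `C1C[N+:9]([O-:1])=[CH:5]C1.C[C:7]#[C:4]c1ccccn1>>C[C:7]1=[C:4](c2ccccn2)[C@H:5]2CCC[N:9]2[O:1]1`. On the left, the five-membered ring holds N9, C5 and three methylene groups. N9 carries the positive formal charge and bears O1, which carries the negative one. C5 is double-bonded to N9 and bears one hydrogen. In the second molecule, a triple bond joins C7 to C4. C7 carries a methyl group, and C4 carries a pyridine ring, attached through the ring carbon next to the ring nitrogen.

As drawn, from left to right, this step is a 1,3-dipolar cycloaddition of a nitrone to an alkyne.

Two bonds form, C5-C4 and O1-C7. A new five-membered ring closes through O1, N9, C5, C4 and C7, and it shares C5-N9 with the old ring. C5-N9 drops to a single bond, and on the right C4-C7 is drawn as a double bond. C7 keeps its methyl group, C4 keeps its pyridine ring, and C5 keeps its hydrogen. At the transition state, the reacting atoms form a ring of five.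

What follows is electronic energy at B3LYP-D3(BJ)/def2-SVP in the gas phase, with each barrier counted from the complex of the two partners, wherever nothing else is named. The charges are IAO charges and the bond orders are of Wiberg's kind, in the IAO basis.

Where on the path does the transition state lie? 38% of the stretch of the path in which the bonds change lies before the transition state.

What separates C5 from C4, and O1 from C7, at that place? The point at 38% of the stretch of the path in which the bonds change has an electronic energy at B3LYP-D3(BJ)/def2-SVP in the gas phase of 16.1 kcal/mol above the complex of the two partners, with 2.26 Å for C5-C4 (bond order 0.30), 2.00 Å for O1-C7 (0.37).

How high is the climb from the complex? The calculation gives a barrier of 16.1 kcal/mol at B3LYP-D3(BJ)/def2-SVP in the gas phase, in electronic energy, above the complex of the two partners, and beside it stands a barrier of 18.3 kcal/mol at ωB97M-V/def2-TZVP//B3LYP-D3(BJ)/def2-SVP in the gas phase, in electronic energy, above the complex of the two partners.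

How far have the bond changes come at the transition state? Judged by how far the bond changes have come at the transition state, 31% on average (under 40% early, over 60% late), the transition state is early; the per cent of the stretch says where it lies on the way, which is another measure. The path has a single stage.

What do C5-C4 and O1-C7 look like toward the other edge of the stretch? The point at 98% of the stretch of the path in which the bonds change has an electronic energy at B3LYP-D3(BJ)/def2-SVP in the gas phase of 28.9 kcal/mol below the complex of the two partners, with 1.55 Å for C5-C4 (bond order 0.95), 1.38 Å for O1-C7 (1.03).

From the point at 98% of that stretch the energy has 12.6 kcal/mol yet to fall to the minimum at the product end of the path. The step as a whole has a reaction energy of -41.5 kcal/mol at B3LYP-D3(BJ)/def2-SVP in the gas phase, in electronic energy, between the minima at the two ends of the path.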